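How far can the median barrier of a class stand in for one of its members? The question is taken up here on a single rearrangement, beginning with what the drawn structures say.

The reactant, `N[C:1]1=[CH:6]O[C:3](=O)[NH:7]C1`, is a six-membered ring. In it C1 carries an amino group and is drawn with a double bond to C6; C6 is joined through the ring oxygen to C3; C3 bears an exocyclic oxygen and is bonded to N7; a methylene group links N7 back to C1. The product, `N[C@@:1]1([C@H:6]2O[C:3]2=O)C[NH:7]1`, holds two three-membered rings joined through C1-C6. One of them contains C6, the oxygen and C3, so C3-C6 forms. The other contains C1, the methylene carbon and N7, so N7-C1 forms. The link N7-C3 breaks. The reacting atoms C1, C6, C3 and N7 form a ring of four atoms at the transition state.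

By what is this reaction placed among others, and over which reactions are the statistics counted? The members of the class share this much: C3-C6 and N7-C1 form, N7-C3 breaks, and C1-C6 changes its bond order, from one reactant molecule, in the RGD1 data set, computed anew at B3LYP-D3(BJ)/def2-SVP. Nothing else is shared by rule. The numbers of the class are counted over the 32 reactions of this class from the RGD1 data set that we have computed anew, each with a path of our own that joins its two ends.

Before an energy is quoted the convention has to be fixed: what follows is electronic energy at ωB97M-V/def2-TZVP on geometries from B3LYP-D3(BJ)/def2-SVP in the gas phase wherever nothing else is named, with each barrier counted from the minimum at the reactant end of the path. The distribution of the class has a median barrier of the class of 79.4 kcal/mol in electronic energy above the minimum at the reactant end of the path. Toward its bottom edge stands a 10th-percentile barrier of the class of 65.1 kcal/mol. The median is the anchor; it is not this reaction's barrier.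

What does the card yield for the present rearrangement? Here the class card's estimate of 79.3 kcal/mol for the barrier in electronic energy above the minimum at the reactant end of the path at ωB97M-V/def2-TZVP//B3LYP-D3(BJ)/def2-SVP in the gas phase, made without this reaction, came out 10.9 kcal/mol too low. As a gauge of the procedure itself, the count over the class returns a mean absolute error of 11.9 kcal/mol for the card's own estimate of the barrier in electronic energy (the median of the other members), each member left out in turn.

The estimate is no calculation of this reaction, and its own energies come next. For this path the computed result is a 90.2 kcal/mol barrier in electronic energy above the minimum at the reactant end of the path at ωB97M-V/def2-TZVP//B3LYP-D3(BJ)/def2-SVP in the gas phase. The two end points are separated by a reaction energy of 51.5 kcal/mol in electronic energy between the minima at the two ends of the path at ωB97M-V/def2-TZVP//B3LYP-D3(BJ)/def2-SVP in the gas phase. On the position of the saddle point, the transition state is late.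

Can the same card place the three reacting bonds? The spread for the new carbon-carbon bond runs from a 10th-percentile C3-C6 length of 1.51 Å at the transition states of the class to a 90th-percentile C3-C6 length of 2.05 Å. The class also shows a 90th-percentile N7-C1 length of 2.05 Å and a median N7-C3 length of 1.64 Å. The optimised saddle point of this reaction has 1.49 Å for C3-C6 and 2.04 Å for N7-C1 and 2.00 Å for N7-C3 at the transition state. For the carbon-carbon bond, the class card's estimate of 1.62 Å for C3-C6 at the transition state, made without this reaction, came out 0.13 Å too long. For the new bond to nitrogen, the class card's estimate of 1.89 Å for N7-C1 at the transition state, made without this reaction, came out 0.15 Å too short. For the bond that is given up, the class card's estimate of 1.61 Å for N7-C3 at the transition state, made without this reaction, came out 0.39 Å too short.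

How far has the change in these bonds come at the saddle point? In what follows, by bond order is meant the Wiberg bond order in the IAO basis, at B3LYP-D3(BJ)/def2-SVP. On that scale, at the transition state, N7-C1 is less advanced than C3-C6, and C3-C6 is further along than N7-C3 at the transition state.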